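Start from the drawing. The ethyl member runs as `CC/[CH:9]=[N+:6](/C)[CH2-:3].CC[C:7]#[CH:5]>>CC[C@@H:9]1[N:6](C)[CH2:3][C:7](CC)=[CH:5]1`. N6 carries a methyl group and a formal plus charge. It stands between C3, a methylene end with a formal minus charge, and C9, which bears the ethyl group. The alkyne `[CH:5]#[C:7]CC` has a hydrogen on C5 and an ethyl group on C7. The acetyl member uses the same alkyne and keeps the methyl on N6. Its partner `C/[N+:6]([CH2-:3])=[CH:9]/[C:4](C)=O` differs in one place: an acetyl group on C9 where the other has ethyl. Two bonds form, C9-C5 and C3-C7. The product `CCC1=C[C@H](CC)N(C)C1` is a five-membered ring with one carbon-carbon double bond. So the group that varies stands directly on an atom that gains a bond.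

The forecaster reasoned that an ethyl group on C9 would leave the starting dipole localized and highly reactive. It expected the acetyl group to conjugate with the dipole and spread the negative charge onto oxygen. That conjugation should stabilize the starting molecule, and bending C9 toward the alkyne should then cost part of it. The forecaster thought an alkyne with only an ethyl group would not be electron-poor enough to repay that loss. The forecaster expected the ethyl member to have the lower barrier, and it guessed a size for the gap.

Unless something else is named, an energy here is an electronic energy at ωB97M-V/def2-TZVP on geometries from B3LYP-D3(BJ)/def2-SVP in the gas phase and a barrier is counted from the separated molecules. The blind forecast that the ethyl member would have the lower barrier holds: the barrier in electronic energy above the separated molecules at ωB97M-V/def2-TZVP//B3LYP-D3(BJ)/def2-SVP in the gas phase for the ethyl member, 3.0 kcal/mol, is lower than that for the acetyl member, 7.5 kcal/mol. On the size, the blind forecast of 2.0 kcal/mol for the gap by which the ethyl member would lie below the other, both barriers taken in electronic energy above the separated molecules at ωB97M-V/def2-TZVP//B3LYP-D3(BJ)/def2-SVP in the gas phase, came out 2.5 kcal/mol too small. With the swap on C9, the barrier in electronic energy above the separated molecules at ωB97M-V/def2-TZVP//B3LYP-D3(BJ)/def2-SVP in the gas phase of the ethyl member lies 4.5 kcal/mol below that of the acetyl member.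

Now the transition states. By bond order is meant the Wiberg bond order in the IAO basis, at B3LYP-D3(BJ)/def2-SVP. What happens at C9, where the group sits? In the optimised structures, C9-C5 at the transition state of the acetyl member, 2.50 Å, and that bond at the transition state of the ethyl member, 2.50 Å, are about the same. The next bond to ask about is the one at the other end of the partner, where C3 stands two bonds from C9 through N6. There, C3-C7 at the transition state of the ethyl member, 2.51 Å, is longer than that bond at the transition state of the acetyl member, 2.28 Å.

How far have the bonds come? On average the two forming bonds stand at 19% of their change in bond order at the transition state of the ethyl member, while on average the two forming bonds stand at 24% of their change in bond order at the transition state of the acetyl member. At the transition state of the ethyl member, C3-C7 and C9-C5 are about equally far along. Evenness next: the synchronicity at the transition state of the ethyl member, 1.00, is larger than that at the transition state of the acetyl member, 0.84. On position along the path, the transition state is early in both members.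

Where does each step end? In the calculation, the reaction energy in electronic energy between the separate, relaxed molecules of the two sides at ωB97M-V/def2-TZVP//B3LYP-D3(BJ)/def2-SVP in the gas phase for the ethyl member, -85.5 kcal/mol, is lower than that for the acetyl member, -71.0 kcal/mol. Then the geometry's own level comes in: the barrier in electronic energy above the separated molecules at B3LYP-D3(BJ)/def2-SVP in the gas phase for the ethyl member, 0.2 kcal/mol, is lower than that for the acetyl member, 4.4 kcal/mol.

Does the C3-C7 distance at the transition state go along with the barrier here?

In this pair the lower barrier in electronic energy above the separated molecules at ωB97M-V/def2-TZVP//B3LYP-D3(BJ)/def2-SVP in the gas phase goes with the longer C3-C7 distance at the transition state.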